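A: The forecaster looked at `CC(C)[C@@H:8]([C:2]#[C:9]C)[O:7][S:4]C>>CC(C)[CH:8]=[C:2]=[C:9](C)[S@:4](C)=[O:7]`. It thought that S4 would swing over to C9 through one cyclic array of five atoms, and that the triple bond would reorganise into an allene.

B: The step drawn here, read from left to right, is a [2,3]-sigmatropic rearrangement of a propargylic sulfenate to an allenyl sulfoxide. What stands where on the left side?

A: O7 links C8 to S4. C8 carries the isopropyl group and the alkyne, and C9 carries a methyl group. On the right side, S4 is bound to C9, and C2-C8 and S4-O7 have each risen to a double bond.

B: What did the forecaster make of those groups?

A: The forecaster reasoned that the isopropyl group on C8 would help the carbon-oxygen bond loosen. It thought that the sulfenate linkage was weak and polarisable, so sulfur should reach the alkyne easily.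

B: And the look of the transition state?

A: The forecaster argued that the strong sulfoxide bond should put the product well below the sulfenate. It reasoned that such a downhill step should have a transition state resembling the reactant, and it called that transition state early.

B: The two changing bonds?

A: The forecaster expected C8-O7 to be stretched but unsevered. It expected C9-S4 to be long still, since sulfur should bond from far away.

B: And the height of the barrier?

A: The forecaster reasoned that the donor alkyl groups and the weak linkage would make the barrier easy to cross.

B: Now the calculation. What is the saddle point like?

A: The optimised structure has a single imaginary frequency of 263i cm-1. The breaking bond starts with C8-O7 at 1.44 Å at the reactant end of the path, and the saddle point has C8-O7 at 1.99 Å at the transition state. The forecast of 2.05 Å for C8-O7 turned out 0.06 Å too long, which counts as a hit.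

B: The forming bond?

A: The path ends with C9-S4 at 1.86 Å at the product end of the path, and the saddle point has C9-S4 at 2.35 Å at the transition state. The forecast of 2.45 Å for C9-S4 turned out 0.10 Å too long, which counts as a hit.

B: How far has the bonding changed there?

A: By bond order is meant the Wiberg bond order in the IAO basis, by charge the IAO charge, at B3LYP-D3(BJ)/def2-SVP. The two main bonds show a bond order of 0.36 for C9-S4 at the transition state and a bond order of 0.40 for C8-O7. The allene takes shape in a bond order of 1.42 for C2-C8 and a bond order of 2.31 for C9-C2. Sulfur starts as S4 with a charge of 0.33 e at the reactant end of the path and reaches S4 with a charge of 0.67 e at the transition state. Its neighbour begins as O7 with a charge of -0.51 e at the reactant end of the path and then appears as O7 with a charge of -0.69 e at the transition state.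

B: Put that on a scale of progress.

A: C9-S4 stands at 46% of its change in bond order, and C8-O7 stands at 58% of its change in bond order. On average the two forming and breaking bonds stand at 52% of their change in bond order, with a synchronicity of 0.89 at the transition state. Along the path the bonds change in one stage. The blind forecast that the transition state would be early does not hold: this is a central transition state.

B: And the energies?

A: Unless something else is named, barriers are counted from the reactant at its lowest located minimum and given in electronic energy, in the gas phase, at ωB97M-V/def2-TZVP//B3LYP-D3(BJ)/def2-SVP. The two ends of the step are separated by a reaction energy of 0.5 kcal/mol between the reactant and the product, each at its lowest located minimum, in electronic energy at ωB97M-V/def2-TZVP//B3LYP-D3(BJ)/def2-SVP in the gas phase. At this level the product lies higher than the forecaster expected, not well below the sulfenate. The barrier in electronic energy above the reactant at its lowest located minimum in the gas phase, always with the saddle point and the minima on both sides as optimised at B3LYP-D3(BJ)/def2-SVP, comes to 21.1 kcal/mol at B3LYP-D3(BJ)/def2-SVP, 29.4 kcal/mol at M06-2X/6-31G(d), 22.6 kcal/mol at PBE0-D3(BJ)/def2-SVP, 17.2 kcal/mol at PBE0-D3(BJ)/def2-TZVP and 23.4 kcal/mol at ωB97M-V/def2-TZVP. The blind forecast of 17.0 kcal/mol for the barrier in electronic energy above the reactant at its lowest located minimum at ωB97M-V/def2-TZVP//B3LYP-D3(BJ)/def2-SVP in the gas phase turned out 6.4 kcal/mol too low.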